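Student: How high is the barrier when propene inserts into the acyl-oxygen bond of peracetic acid, and what does the transition state look like?

Tutor: Let us begin as a forecaster did who had the drawn structures and nothing else. On seeing them, the forecaster pictured one motion in which a sigma bond adds across a pi bond through a ring of four atoms. The forecaster reasoned that the orbitals in such a ring could not overlap in phase all the way round. The barrier was therefore expected to stand above those of the other routes open to a peracid and an alkene. The forecaster thought that the methyl group on the internal alkene carbon might steady some positive character there, but it reasoned that a methyl group could not rescue such an arrangement. As for the look of the saddle point, the forecaster judged that the step should release energy. Even so, the forecaster expected a four-centre arrangement to sit midway along the path, with both new bonds partly made. Of the two new bonds, the carbon-carbon one was expected to be the longer and the oxygen-carbon one the shorter.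

Now to the structures themselves. The whole change reads `C[CH:5]=[CH2:8].C[C:6](=O)[O:1]O>>C[C:6](=O)[CH:5](C)[CH2:8][O:1]O`. For the names, partner A is `C[C:6](=O)[O:1]O`, which bears O1 and C6, and partner B is `[CH2:8]=[CH:5]C`, which bears C5 and C8. C6 is the carbonyl carbon and O1 the oxygen joined to it, which carries the hydroxyl oxygen in turn. C5 is the alkene carbon that bears the methyl group, and C8 is the methylene end. Two bonds form, C6-C5 and O1-C8, and one breaks, C6-O1. The product is `C[C:6](=O)[CH:5](C)[CH2:8][O:1]O`, a ketone with a hydroperoxy group on C8.

What does the ring of four reacting atoms look like at the saddle point? Take the carbon-carbon contact to begin with. The optimised structure has C6-C5 measuring 1.92 Å at the transition state, against C6-C5 measuring 1.53 Å at the product end of the path. The blind forecast of 2.10 Å for C6-C5 at the transition state was 0.18 Å too long. The other new contact involves the oxygen, and here the calculation finds O1-C8 measuring 2.00 Å. On this distance, the forecast of 2.02 Å for O1-C8 was 0.02 Å too long, which counts as a hit. The guess that the carbon-carbon bond would be the longer of the new bonds did not hold, as it is the shorter at the transition state. The bond that must give way shows C6-O1 measuring 1.65 Å, having started with C6-O1 measuring 1.35 Å at the reactant end of the path.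

Lengths tell only part of how far a bond has come, and bond orders tell the rest. A word on terms: by bond order is meant the Wiberg bond order in the IAO basis, by charge the IAO charge. For the two new bonds, C6-C5 has covered 50% of the way to its product bond order at the transition state, and O1-C8 has covered 33% of the way to its product bond order. For the acyl-oxygen bond, C6-O1 has covered 43% of the way to its product bond order. Over the whole set, on average the three forming and breaking bonds stand at 42% of their change in bond order. Where that places the saddle point on the path: the blind forecast that the transition state would be central holds: this is a central transition state.

How do the electrons move between the two molecules? The computed charges say that partner B has given up 0.23 e of charge at the transition state.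

Only now do we need energies, and a convention for them: unless something else is named, an energy here is an electronic energy at B3LYP-D3(BJ)/def2-SVP in the gas phase, and a barrier is counted from the separated molecules. How does the climb divide between bending the two molecules and letting them meet? In the computed split, the 35.3 kcal/mol of electronic energy to distort partner A, the 9.7 kcal/mol of electronic energy to distort partner B and the electronic interaction energy of 2.4 kcal/mol between them add up to the barrier of 47.4 kcal/mol in electronic energy above the separated molecules at B3LYP-D3(BJ)/def2-SVP in the gas phase. The blind forecast of 52.0 kcal/mol for the barrier in electronic energy above the separated molecules at B3LYP-D3(BJ)/def2-SVP in the gas phase was 4.6 kcal/mol too high.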